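Bonds to make and break in `C[N+:5](C)([CH2:7][CH3:6])[CH-:8]C#N>>[CH2:6]=[CH2:7].C[N:5](C)[CH2:8]C#N`: H6-C8 forms, H6-C6 breaks, C7-N5 breaks. As drawn, from left to right, this step is an alpha',beta elimination of a free ammonium ylide over five centres, the ylide carbon taking the beta hydrogen, giving an alkene and a tertiary amine. The reactant `[CH3:6][CH2:7][N+:5](C)(C)[CH-:8]C#N` is one molecule with opposite formal charges on neighbouring atoms: N5 carries the positive charge, C8 the negative one. N5 holds two methyl groups, the ethyl group through C7, and C8. C6 is the methyl end of that ethyl group, with H6 as one of its three hydrogens. C8 bears one hydrogen and the cyano group. On the product side stand ethene `[CH2:6]=[CH2:7]`, where C6-C7 rises to a double bond, and the neutral tertiary amine `C[N:5](C)[CH2:8]C#N`, where C8 now bears two hydrogens, the former H6 among them, and N5 has three carbons and no formal charge. Electronic energies in the gas phase, barriers from the reactant at its lowest located minimum; both levels on geometries from B3LYP-D3(BJ)/def2-SVP. The barrier of this step: 25.8 kcal/mol at M06-2X/def2-TZVP; 26.0 kcal/mol at ωB97M-V/def2-TZVP; the move, +0.2 kcal/mol. The median move among 35 steps of its class computed alike is +0.5 kcal/mol; eight of ten are found in the span from -0.1 kcal/mol to +0.8 kcal/mol: this step lies inside that span. A small median move, +0.5 kcal/mol: the allowance is what to mind; take the barrier at M06-2X/def2-TZVP of a next step computed alike and add the median of its class; the barrier at ωB97M-V/def2-TZVP should lie within 0.6 kcal/mol of that: among the steps counted the allowance covered eight of ten or more. With nothing added this step's barriers at M06-2X/def2-TZVP and at ωB97M-V/def2-TZVP lie 0.2 kcal/mol apart; adding the median gives 26.3 kcal/mol and leaves 0.3 kcal/mol: within the allowance; for this one step adding the median widens the miss. The 35 steps counted include this step.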